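Which bonds have to change, class? In `c1(CC)[nH]c2c(c1Cl)[c:9]([Cl:4])nc(n2)Sc1cnccc1.C1C[NH:3]CC1>>n1c(n[c:9](c2c(c(CC)[nH]c21)Cl)[NH+:3]1CCCC1)Sc1cccnc1.[Cl-:4]`, C9-N3 forms and C9-Cl4 breaks. As drawn, the step is an attack of a neutral amine at a chlorine-bearing heteroaryl carbon. Now look at the atoms. In the substrate, C9 is a ring carbon bonded to a ring nitrogen and to a carbon shared by the two fused rings, and it bears Cl4. The other chlorine, on the five-membered ring, stands unchanged in the product. In the pyrrolidine, N3 is a neutral ring nitrogen with one hydrogen. In the product, N3 bears that hydrogen, a positive charge and C9, and Cl4 stands apart as chloride.

So what is open? How high is the barrier of this step? And does one saddle point carry just one number? You need a convention to answer that: gas-phase electronic energy is meant, measured from the isolated molecules, except where stated. A neural network potential named OrbMol v2 provided coordinates and energies. On that footing this step has a 9.3 kcal/mol barrier above the isolated molecules, in electronic energy. A single initial conformer lies behind the barrier.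

What happens if you change the kind of energy? Take the free energy, with low modes treated after Grimme: each vibration's entropy lies between that of a harmonic oscillator and that of a free rotor, the softer the vibration the closer to the rotor, while zero-point energy and enthalpy stay harmonic. The step now has a 25.0 kcal/mol barrier above the isolated molecules, in free energy (low modes treated after Grimme, 298 K, 1 atm). As for the shift, the barrier from the separated molecules climbs by 15.7 kcal/mol once free energy replaces electronic energy.

And where do you count from? The two partners can also lie together as one bound minimum, and that gives you a second zero. The calculation then finds an 18.0 kcal/mol barrier above the complex of the two partners, in electronic energy. Between the two zeros, the electronic barrier is 8.7 kcal/mol higher from the partners' complex than from the isolated molecules. The free-energy counterpart is a 21.0 kcal/mol barrier above the complex of both partners, in free energy.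

Where does the step lead? It has a 5.1 kcal/mol reaction energy between the minima at either end, where the products stay together as an ion pair (a count that starts at the reactant complex), in electronic energy. The potential stands in for ωB97M-V/def2-TZVPD. To agree with DFT on like steps, the energy of the saddle point was lowered by three tenths of a kcal/mol.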